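`C[C:7]#[N+:5][C-:4](C1OCCO1)[CH:1]=[CH2:9]>>C[C:7]1=[N:5][C:4](C2OCCO2)=[CH:1][CH2:9]1`

`CO[C-:4]([CH:1]=[CH2:9])[N+:5]#[C:7]C>>CO[C:4]1=[CH:1][CH2:9][C:7](C)=[N:5]1`

Read from left to right, both reactions drawn here are of one class: each is a 1,5-electrocyclisation of a C-vinyl nitrile ylide.

The single change between the two structures is the group on C4: a 1,3-dioxolan-2-yl group, bound through the ring carbon between its two oxygens, in the 1,3-dioxolan-2-yl member, and a methoxy group, bound through oxygen, in the methoxy member. All else in the drawing is common to both. Each reactant is an open chain of five atoms, C7, N5, C4, C1 and C9. C7 carries a methyl group and a triple bond to N5, which bears the formal positive charge; C4 bears the formal negative charge; C1 and C9 form the vinyl group, with C9 as its methylene end. The one new bond is C7-C9, which joins the two ends of the chain; the drawing has no bond that breaks. C4-C1 rises to a double bond and C1-C9 drops to a single bond, while the carbon-nitrogen triple bond is drawn as a double bond in each product. The changed group sits on the central atom of the chain, two bonds from C7 and two bonds from C9. Each product is a neutral five-membered ring with one nitrogen atom, carrying the methyl group and the changed group on the two carbons next to that nitrogen.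

Which barrier is the lower is said only for gaps over 1.0 kcal/mol; no structure is optimised anew for either level: the geometries are those of B3LYP-D3(BJ)/def2-SVP; the zero of both barriers is the reactant at its lowest located minimum; the barriers are told in electronic energy, in the gas phase. At B3LYP-D3(BJ)/def2-SVP one finds a barrier of 13.7 kcal/mol for the 1,3-dioxolan-2-yl member and of 10.1 kcal/mol for the methoxy member; the gap is 3.6 kcal/mol, and the lower barrier is the methoxy member's. The 1,3-dioxolan-2-yl member's barrier stands at 12.3 kcal/mol and the methoxy member's at 9.6 kcal/mol at B3LYP-D3(BJ)/def2-TZVP; the methoxy member's is the lower by 2.7 kcal/mol. From B3LYP-D3(BJ)/def2-SVP to B3LYP-D3(BJ)/def2-TZVP the 1,3-dioxolan-2-yl member's barrier moves by -1.4 kcal/mol and the methoxy member's by -0.5 kcal/mol: the gap (the methoxy member's barrier less the 1,3-dioxolan-2-yl member's) goes from -3.6 kcal/mol to -2.7 kcal/mol and so moves by 0.9 kcal/mol. Taking the counted pairs of the class together, 112 pairs of 98 reactions, a barrier's move has a median size of 0.5 kcal/mol, a gap's move one of 0.2 kcal/mol, and eight of ten gaps move by no more than 0.5 kcal/mol; among the 57 pairs with a called gap at B3LYP-D3(BJ)/def2-SVP the order is the same at B3LYP-D3(BJ)/def2-TZVP for 51, the other way round for none and too close to call for 6; this pair is one of those counted. Should a further pair of this class come up, the gap at B3LYP-D3(BJ)/def2-SVP carries over to B3LYP-D3(BJ)/def2-TZVP as it is, within 0.5 kcal/mol in eight cases of ten; a barrier by itself moves by 0.5 kcal/mol in the median, at least twice as far as a gap (0.2 kcal/mol); none of these numbers says how accurate either level is. Here the gap moves by 0.9 kcal/mol and so lies beyond the 0.5 kcal/mol that eight of ten keep; and the order stands: the lower barrier is the methoxy member's at B3LYP-D3(BJ)/def2-SVP and at B3LYP-D3(BJ)/def2-TZVP.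

How often such an estimate holds was counted on some computed cases of the class; for further cases it may hold less often.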